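A: Start at the reactant end, with every bond still as drawn. The reactant is `C=[C:8]1[C-:9](O)[C:2](C)(C)[N@H+:1]1N`. It holds a ring of four atoms: N1, C2, C9 and C8. N1 carries a formal positive charge, a hydrogen and an amino group. C9 carries a formal negative charge and a hydroxyl group. C2 bears two methyl groups, and C8 bears a methylene group outside the ring.

B: And the product?

A: It is `C=[C:8]([C:9](O)=[C:2](C)C)[NH:1]N`, an open chain. N1 stays on C8 and both formal charges are gone. N1-C2 breaks, which opens the ring. C9-C2 rises to a double bond.

B: C9-C8 is drawn single on both sides, so I leave it to one side. One bond breaks, then. What do we want to learn about it?

A: Three things. Where on the path does the transition state lie? How long is N1-C2 there, and what bond order does it keep? How high is the barrier?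

B: Before any number, the conventions.

A: For the bonding analysis, charges are IAO charges and bond orders are Wiberg bond orders in the IAO basis. For the energies, unless something else is named, an energy here is an electronic energy at B3LYP-D3(BJ)/def2-SVP in the gas phase, and a barrier is counted from the minimum at the reactant end of the path.

B: Then walk the path. Is there any intermediate halt on the way?

A: In the calculation, the path has a single stage.

B: Good. Look at the four reacting atoms at the top of the profile. Where is it, and how does the nitrogen stand relative to C2?

A: The computed path says that at 31% of the stretch of the path in which the bonds change the electronic energy at B3LYP-D3(BJ)/def2-SVP in the gas phase is 7.5 kcal/mol above the minimum at the reactant end of the path, with N1-C2 at 1.85 Å (bond order 0.57).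

B: Is that point the saddle point itself?

A: Yes, the transition state lies at 31% of the stretch of the path in which the bonds change.

B: How does that position rate against the progress of the bond changes?

A: Here judged by how far the bond changes have come, the transition state is early.

B: And where does the breaking bond pass the middle of its change?

A: The bond order profile shows that N1-C2 reaches half of its change at 42% of the stretch of the path in which the bonds change.

B: Now move on toward the product end. The thing to watch is again the separation between the nitrogen and the carbon with the two methyl groups, and what bond order remains between them. The energy relative to the starting minimum is the other item.

A: At 73% of the stretch of the path in which the bonds change the electronic energy at B3LYP-D3(BJ)/def2-SVP in the gas phase is 5.1 kcal/mol below the minimum at the reactant end of the path, with N1-C2 at 2.22 Å (bond order 0.14).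

B: That leaves the height of the barrier, stated as such.

A: The optimised path yields a 7.5 kcal/mol barrier in electronic energy above the minimum at the reactant end of the path at B3LYP-D3(BJ)/def2-SVP in the gas phase.

B: Is there a second opinion on the same geometries?

A: There is, and the single-point energies give a 10.3 kcal/mol barrier in electronic energy above the minimum at the reactant end of the path at ωB97M-V/def2-TZVP//B3LYP-D3(BJ)/def2-SVP in the gas phase.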